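`C[O:6][CH2:8][CH:4](C)[N:1](C)C`

Note to self: the ring to hold in view is the one the four reacting atoms make at the saddle point, C4, N1, C8 and O6, in the step `C[O:6][CH2:8][CH:4](C)[N:1](C)C>>C[O:6][CH:4](C)[CH2:8][N:1](C)C`. A class here gathers steps in which the same bonds change; in this step a carbon-nitrogen bond forms, a carbon-oxygen bond forms, a carbon-nitrogen bond breaks and a carbon-oxygen bond breaks; its fellow members are steps that start from one molecule, from two public data sets, recomputed here. In the steps of one class the same bonds change and the same ones share an atom; the members have at most 9 non-hydrogen atoms.

Start with the reactant, `C[O:6][CH2:8][CH:4](C)[N:1](C)C`, an open-chain amino ether with no ring and no formal charge. Its backbone is three carbons long. At one end of that chain stands C8, a methylene carbon bonded to O6. O6 carries one methyl group, and the two make up a methoxy group. The middle carbon of the chain is C4, a methine carbon: it bears one hydrogen, the methyl group that ends the chain, and N1. The nitrogen is tertiary: N1 bears C4 and two methyl groups, as a dimethylamino group. The two reacting carbons are neighbours, so each heteroatom starts one carbon away from the carbon it ends up on. Four bonds are in play. C8-O6 breaks and C4-N1 breaks. C8-N1 forms and C4-O6 forms, and these two new bonds define the product, `C[O:6][CH:4](C)[CH2:8][N:1](C)C`, an isomer of the reactant: C8 now bears the dimethylamino nitrogen N1, and C4 bears the methoxy oxygen O6 beside its hydrogen and methyl group.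

The two barriers told here count from the minimum at the reactant end of the path; in this class one molecule passes through the saddle point; all at B3LYP-D3(BJ)/def2-SVP, geometries and harmonic frequencies too, as an ideal gas at 298.15 K and 1 atm. To the electronic barrier are added the changes in zero-point energy and thermal enthalpy and the entropy term, which is minus the temperature times the change in entropy. This step's barrier: 78.2 kcal/mol in electronic energy, 74.7 kcal/mol in free energy; the correction is -3.5 kcal/mol. Four in five of 104 counted steps of the class show a correction from -5.5 kcal/mol to -2.4 kcal/mol, median -4.1 kcal/mol; this step's correction lies inside that range. With only the electronic barrier of a further step in hand: take off 4.1 kcal/mol, keep 1.7 kcal/mol as margin; at least four of five counted steps lay inside. Here: 78.2 kcal/mol less 4.1 kcal/mol leaves 74.1 kcal/mol, against 74.7 kcal/mol computed: 0.6 kcal/mol apart, inside the margin.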